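As drawn, `CC[C:3]#[N+:1][O-:4]` carries an ethyl group on C3. C3 is joined to N1 and N1 to O4, with a formal positive charge on N1 and a formal negative charge on O4. In `[CH2:2]=[C:8](Br)C(=O)OC` a double bond joins C8 and C2. C8 carries a bromine and the ester group, while C2 is a bare methylene end. The reacting ends are C3 and O4 on one molecule and C8 and C2 on the other, and they can pair in two ways.

On the substituted carbon at oxygen path, C3-C2 forms and O4-C8 forms, leading to `CC[C:3]1=[N:1][O:4][C@@:8](Br)(C(=O)OC)[CH2:2]1`. On the substituted carbon at carbon path, C3-C8 forms and O4-C2 forms, leading to `CC[C:3]1=[N:1][O:4][CH2:2][C@:8]1(Br)C(=O)OC`. Both products contain a ring of five atoms built from C3, N1, O4, C8 and C2, and in both C2-C8 drops to a single bond and C3-N1 drops to a double bond. The products differ in the ring neighbour that C8 gains: O4 in the former and C3 in the latter. The bromine and the ester group stay on C8 in each case.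

From these structures the forecaster reasoned that bonding C3 to C8 would gather the ethyl group, the bromine and the ester group in one corner of the forming ring. It thought that the bare atom O4 could reach C8 with less penalty. The forecaster argued that the exposed end C2 would be the natural partner for C3 and that the oxygen end would close onto C8. Bromine on C8 was thought to ease that closure by stabilising partial positive character there. The reverse pairing would ask C3 to bond to the site with two substituents and O4 to what the forecaster mistook for a less activated site, though the ester in fact makes C2 the electrophilic end of the alkene. The forecaster expected that the path with the substituted carbon at oxygen would have the lower barrier.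

Energies are given in electronic energy at ωB97M-V/def2-TZVP//B3LYP-D3(BJ)/def2-SVP in the gas phase, unless something else is named, and a barrier is counted from the separated molecules. The blind forecast that the substituted carbon at oxygen path would have the lower barrier does not hold: the barrier in electronic energy above the separated molecules at ωB97M-V/def2-TZVP//B3LYP-D3(BJ)/def2-SVP in the gas phase on the substituted carbon at oxygen path, 10.7 kcal/mol, and that on the substituted carbon at carbon path, 10.6 kcal/mol, are about the same.

That leaves the geometry of the two saddle points. In each transition state the ester carbonyl group is s-cis to the reacting double bond, and in each the reacting atoms form a ring of five atoms. Any account of how far the bonds have come needs its convention: bond orders are Wiberg bond orders in the IAO basis, at B3LYP-D3(BJ)/def2-SVP. Take the pairing that bonds O4 to C8, where the optimised structure has 2.11 Å for C3-C2 and 2.45 Å for O4-C8 at the transition state of the substituted carbon at oxygen path. At the transition state of the substituted carbon at oxygen path, O4-C8 is less advanced than C3-C2. For the pairing that bonds O4 to C2, the calculation finds 2.24 Å for C3-C8 and 2.11 Å for O4-C2 at the transition state of the substituted carbon at carbon path.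

Returning to the energies of the two saddle points, the barrier in electronic energy above the separated molecules at ωB97M-V/def2-TZVP//B3LYP-D3(BJ)/def2-SVP in the gas phase of the substituted carbon at carbon path and that of the substituted carbon at oxygen path lie 0.1 kcal/mol apart, which counts as about the same. The substituted carbon at carbon path and the substituted carbon at oxygen path lie too close to name a winner.

How far has each structure travelled along its bond changes? The mean share of their change in bond order that the two forming bonds have made at the transition state of the substituted carbon at oxygen path, 26%, and that at the transition state of the substituted carbon at carbon path, 30%, are about the same. Then comes the balance between the two forming bonds within each structure: the synchronicity at the transition state of the substituted carbon at oxygen path, 0.64, is smaller than that at the transition state of the substituted carbon at carbon path, 0.90. On the position of the saddle points along the reaction, the transition state is early in both paths.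

Beyond the saddle points lie the two products, each with its ring closed. For these, the reaction energy in electronic energy between the separate, relaxed molecules of the two sides at ωB97M-V/def2-TZVP//B3LYP-D3(BJ)/def2-SVP in the gas phase on the substituted carbon at oxygen path, -50.4 kcal/mol, is lower than that on the substituted carbon at carbon path, -47.0 kcal/mol. One pair of barriers remains: the barrier in electronic energy above the separated molecules at B3LYP-D3(BJ)/def2-SVP in the gas phase on the substituted carbon at oxygen path, 5.5 kcal/mol, and that on the substituted carbon at carbon path, 6.2 kcal/mol, are about the same.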